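`O=[c:9]1[nH][cH:12][cH:7][o:1]1>>O=[C:9]1N[CH:12]1[CH:7]=[O:1]` is the first reaction, and `N[c:8]1[n:6][cH:3][nH:2][cH:14]1>>N[C@H:8]1[N:6]=[CH:3][NH+:2]=[C-:14]1` is the second reaction. Each starts from a small heterocycle of the kind a synthetic chemist keeps on the shelf, and each is a rearrangement of that one molecule by itself.

Take the first reaction. What goes in is `O=[c:9]1[nH][cH:12][cH:7][o:1]1`, a ring of five atoms: one oxygen, one nitrogen carrying a hydrogen, and three carbons. O1 is the ring oxygen. It is tied on one side to C9, the carbonyl carbon, and on the other to C7, a ring carbon with one hydrogen. C7 is joined to C12, which also has one hydrogen, and C12 is joined to the nitrogen, which closes the ring back to C9. C9 has an oxygen and a nitrogen for ring neighbours and carries an oxygen of its own outside the ring: a cyclic carbamate with a carbon-carbon double bond in the ring.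

One bond forms and one breaks. C9-O1 breaks, and the ring opens at the carbamate oxygen. C9-C12 forms, which ties the carbonyl carbon to the carbon beside the nitrogen. C7-O1 rises to a double bond, and C7-C12 drops to a single bond. The product `O=[C:9]1N[CH:12]1[CH:7]=[O:1]` has a ring of three atoms, made of a carbonyl carbon, the nitrogen and one further carbon, and from that carbon hangs an aldehyde group. The aldehyde is C7 with O1; the small ring holds C9 and C12. The nitrogen keeps its hydrogen and its two carbon neighbours throughout. In plain terms this is an acyl shift: C9 lets go of O1 and takes hold of C12. At the saddle point the reacting atoms C9, C12, C7 and O1 form a ring of four.

Each barrier is counted from the minimum at the reactant end of the path; all stand at ωB97M-V/def2-TZVP on geometries from B3LYP-D3(BJ)/def2-SVP in the gas phase. Zero-point and thermal terms come from a frequency calculation at B3LYP-D3(BJ)/def2-SVP, at 298.15 K. The barrier of the first reaction, kind by kind, in kcal/mol: 63.0 (electronic energy), 59.8 (with zero-point energy), 60.3 (enthalpy), 59.1 (free energy, harmonic, 1 atm), 59.1 (free energy, low modes after Grimme, 1 M).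

Now the second reaction. Its starting material, `N[c:8]1[n:6][cH:3][nH:2][cH:14]1`, is an imidazole with an amino group: again five ring atoms, here two nitrogens and three carbons. C8 carries the amino group and is tied to N6, the ring nitrogen that has no hydrogen. N6 is joined to C3, a carbon with one hydrogen; C3 is joined to N2, the ring nitrogen that bears a hydrogen; N2 is joined to C14, and C14 closes the ring to C8. H14 is the hydrogen on C14.

C14-H14 breaks and C8-H14 forms: the hydrogen moves across to the neighbouring carbon. C8-C14 drops to a single bond, and C14-N2 rises to a double bond. In `N[C@H:8]1[N:6]=[CH:3][NH+:2]=[C-:14]1` C8 has four single bonds, to the former H14, to the amino nitrogen, to N6 and to C14. C14 is left bare of hydrogen and is drawn with a negative formal charge, and N2 beside it, still carrying its hydrogen, is drawn with a positive one. The ring keeps all five of its members. At the saddle point C8, C14 and H14 form a ring of three, and the change at N2 lies outside it.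

The second reaction's barrier in kcal/mol: electronic energy 62.1; with zero-point energy 59.5; enthalpy 59.4; free energy (harmonic, 1 atm) 59.6; free energy (low modes after Grimme, 1 M) 59.6.

Each starting material is a single molecule and goes over its saddle point whole. From 1 atm to 1 M neither free-energy barrier moves: in each reaction one species becomes one saddle point. Apart from the standard state, the last step moves the first reaction's barrier by 0.0 and the second's by 0.0 kcal/mol: the low modes' treatment after Grimme.

Set the two drawings next to each other. Both begin with a five-membered heterocycle that has a ring nitrogen with a hydrogen on it. The first reaction rebuilds the skeleton: a five-ring becomes a three-ring with an aldehyde side arm, and only heavy atoms trade partners. The second reaction keeps the skeleton and moves one hydrogen between neighbouring carbons, ending with formal charges that its starting material lacks. Sorted by what moves, in the second reaction a hydrogen is among the atoms whose bonds form or break, in the first reaction none is; both start from one molecule and end as one.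

The carbamate ring has three bonds to hydrogen, one on nitrogen and two on carbon. The imidazole has five: two in the amino group, one on N2, one on C3 and one on C14. Of these five, C14-H14 is the one that breaks. For the acyl shift and the hydrogen shift in turn, adding zero-point energy moves the first reaction's barrier by -3.2 and the second reaction's by -2.6 kcal/mol: the first reaction's step is the lower by 0.6 kcal/mol. With the hydrogens counted, above 2,500 cm-1 the first reaction has three modes in the reactant and three at the saddle point, the second five and four; in both the first count equals the number of bonds to hydrogen atoms. Computed part by part, the modes above 2,500 cm-1 move the first reaction's barrier by -1.0 and the second's by -4.8 kcal/mol: the second reaction's part is the lower by 3.8 kcal/mol; all other modes together move the first's by -2.2 and the second's by +2.2 kcal/mol. Held against other pairs where one partner shifts a hydrogen, the zero-point step is not the lower where a hydrogen is among the atoms whose bonds form or break: against the run of pairs of this kind, of which 79 in 100 show it. The acyl shift has computed relatives: among the 2,894 reactions from one molecule with no hydrogen among the atoms whose bonds form or break, whose changing bonds close a ring of four, the zero-point step has a median of -1.9 and its first and last tenth at -3.3 and -0.8 kcal/mol: the first reaction's, -3.2 kcal/mol, lies between these two tenths. For the hydrogen shift between carbons, -2.6 kcal/mol is the second reaction's zero-point step; the 830 reactions from one molecule, where a hydrogen goes from carbon to carbon, have a median of -3.7, with the first tenth at -5.2 and the last at -2.7 kcal/mol: it lies above the last. Lastly, with ring contraction and hydrogen shift side by side, the two barriers lie within 1.0 kcal/mol of each other at both ends of the series, in electronic energy and in free energy (low modes after Grimme, 1 M).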